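Every bond stays where it is, and the start and the end are drawn alike. Both sides hold the same atoms, the same rings and the same stereocentres. I look at the molecule. `C=CC(=O)Nc1cc[c:4]([C:2](=[O:3])[N:5]2[CH2:1][C@H](Nc3ncc(SCc4ncc(C(C)(C)C)o4)s3)CC[C@@H:6]2C)[cH:7]c1` What happens here is a turn around the carbon-nitrogen bond of a tertiary amide. I take C2-N5 as my axis and start reading around it. The origin of energies and structures is OrbMol v2, which is a neural network potential.

On one end of the axis sits C2. It carries O3 and joins a benzene ring through C4. C7 is a ring carbon beside C4. Across that ring from C4 sits an amide nitrogen bearing an acryloyl group. On the other end of the axis sits N5, a member of a piperidine ring and the nitrogen of the tertiary amide. Its ring neighbours are C1 and C6. C1 is a methylene. C6 carries a methyl group. The ring carbon next to C1 bears an amino link to a thiazole. That thiazole reaches through sulfur and a methylene to an oxazole with a tert-butyl group.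

The drawing leaves me some questions. Which ring neighbour of N5 faces O3 at each end? How far does the axis bond stretch on the way up? Does N5 keep its shape? Does the benzene ring stay put? What does the turn cost?

I follow O3 first. The side of O3 is held by C6 in the form it leaves and by C1 in the form it reaches. The dihedral angle O3-C2-N5-C1 reads 74° in the transition state, against about 180° in the form it leaves and about 5° in the form it reaches. At the transition state the torsion O3-C2-N5-C6 comes to -60°; it is about 5° in the form it leaves and about -155° in the form it reaches. At the saddle point C6 and C1 straddle the carbonyl plane and lean toward O3.

I check the bonds at C2 next. C2-N5 measures 1.43 Å in the transition structure, against 1.36 Å in the form it leaves and 1.37 Å in the form it reaches. C2-O3 moves from 1.22 Å in the form it leaves to 1.21 Å in the transition state and to 1.22 Å in the form it reaches. In the form it leaves C2-C4 is 1.50 Å, at the saddle point 1.49 Å, in the form it reaches 1.50 Å.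

The angle sum at N5 is 360° in the form it leaves, about 345° at the saddle point and 357° in the form it reaches.

I look beyond C2 now. The group joined through C4-C2 turns as well. At the saddle point the tilt about C4-C2, counted from flat, comes to about 5°; it is about 70° in the form it leaves and about 50° in the form it reaches.

OrbMol v2 was built to copy ωB97M-V/def2-TZVPD. I turn to the energies. Gas-phase electronic energy is meant, measured from the first minimum. The turn costs a 15.3 kcal/mol barrier. One starting conformer stands behind the barrier. The step ends 1.3 kcal/mol above its start. I also read a barrier of 14.0 kcal/mol for the way back. Only one of the two paths over the top was followed.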